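Look first at what surrounds the reacting atoms. The diene is `F[C:4]([CH:8]=[CH2:1])=[CH2:5]`. Fluorine sits on C4, one of its two inner carbons; the other inner carbon, C8, carries a hydrogen, and the two ends, C1 and C5, are methylene carbons. The partner in the chloro member is `O=C1C=C(Cl)C(=O)[CH:9]=[CH:7]1`. Its reacting alkene is C9-C7, with one hydrogen on each carbon, and each of those two carbons is bonded to a ring carbonyl carbon. The chlorine sits on the other double bond of the ring, on the carbon joined to the carbonyl carbon next to C9. Neither C9 nor C7 carries anything but hydrogen and ring carbons.

Drawn as a whole, the chloro reaction is `F[C:4]([CH:8]=[CH2:1])=[CH2:5].O=C1C=C(Cl)C(=O)[CH:9]=[CH:7]1>>O=C1C=C(Cl)C(=O)[C@@H:9]2[CH2:1][CH:8]=[C:4](F)[CH2:5][C@H:7]12`. Two bonds form, C1-C9 and C5-C7, and in each member the reacting atoms make a ring of six atoms at the transition state. In the drawn product C8-C4 rises to a double bond, while C1-C8, C4-C5 and C9-C7 each drop to a single bond. The new six-membered ring keeps its fluorine on C4 and shares C9 and C7 with the old ring, as in `O=C1C=C(Cl)C(=O)[C@@H]2CC=C(F)C[C@H]12`.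

The other three members keep this diene and this alkene. Only the group on that one ring carbon changes: bromine in `O=C1[CH:7]=[CH:9]C(=O)C(Br)=C1`, fluorine in `O=C1[CH:7]=[CH:9]C(=O)C(F)=C1`, and a methylthio group in `CSC1=CC(=O)[CH:7]=[CH:9]C1=O`. In all four drawings the group stands two ring bonds from C9 and three ring bonds from C7. Sorted by the atom attached to the ring, the chloro, bromo and fluoro members make one group with a halogen there, and the methylthio member stands alone with sulfur there.

What should a change at that distance do to the climb? The forecaster reasoned that the group would act by changing how readily the ring would accept electron density from the diene. The forecaster reasoned that a better acceptor would lower the barrier and that electron density pushed into the dione would raise it. The forecaster expected that bromo and chloro would give the lowest barriers because both groups would withdraw electrons and donate only weakly through the pi system. The forecaster argued that bromo would come slightly below chloro because its larger shell would ease the negative charge developing on the quinone fragment. The forecaster judged that fluoro would come above both heavier halogens because its lone pairs would donate strongly into the ring and partly cancel its pull on electrons. The forecaster expected that methylthio would give the highest barrier of the four because the sulfur lone pair would feed the ring's pi system and leave the dione less hungry for electrons.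

Now for the calculation. Unless the sentence names something else, read every energy as electronic energy at ωB97M-V/def2-TZVP on geometries from B3LYP-D3(BJ)/def2-SVP in the gas phase and every barrier as measured from the separated molecules. Each member's transition state is the exo one; the endo paths are not compared here. The blind forecast that the barriers would rise in the order the bromo member, the chloro member, the fluoro member and the methylthio member stays open: the calculation does not settle it: in rising order of the barrier in electronic energy above the separated molecules at ωB97M-V/def2-TZVP//B3LYP-D3(BJ)/def2-SVP in the gas phase: the bromo member, 17.0 kcal/mol, and the chloro member, 17.1 kcal/mol, and the fluoro member, 17.1 kcal/mol, and the methylthio member, 17.1 kcal/mol, about the same. The four barriers span a range of 0.1 kcal/mol between the lowest and the highest value of the barrier in electronic energy above the separated molecules at ωB97M-V/def2-TZVP//B3LYP-D3(BJ)/def2-SVP in the gas phase in the series.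

A chemist planning with these dienophiles then asks what else moves from member to member. Start with the overall energy of the reaction. In rising order of the reaction energy in electronic energy between the separate, relaxed molecules of the two sides at ωB97M-V/def2-TZVP//B3LYP-D3(BJ)/def2-SVP in the gas phase: the bromo member, -45.1 kcal/mol, and the fluoro member, -45.1 kcal/mol, and the chloro member, -45.0 kcal/mol, and the methylthio member, -45.0 kcal/mol, about the same.

Next comes the geometry at the saddle point, and one of the two new bonds is a good place to look. The optimised structures show a C5-C7 distance of 2.21 Å at the transition state of the chloro member and a C5-C7 distance of 2.21 Å at the transition state of the bromo member. Two further structures have a C5-C7 distance of 2.19 Å at the transition state of the fluoro member and a C5-C7 distance of 2.19 Å at the transition state of the methylthio member.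

A distance is one view of the bonding, and electron counts give another. By bond order is meant the Wiberg bond order in the IAO basis, by charge the IAO charge, at B3LYP-D3(BJ)/def2-SVP. How far have the two new bonds come at the saddle point? The two forming bonds have made 35% of their change in bond order on average at the transition state of the chloro member, and the two forming bonds have made 35% of their change in bond order on average at the transition state of the bromo member. The two forming bonds have made 35% of their change in bond order on average at the transition state of the fluoro member, and the two forming bonds have made 35% of their change in bond order on average at the transition state of the methylthio member. The transition state is early in all four members.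

How evenly do the two new bonds form? The calculation scores that as a synchronicity of 0.93 at the transition state of the chloro member and a synchronicity of 0.93 at the transition state of the bromo member. Beside these stand a synchronicity of 0.91 at the transition state of the fluoro member and a synchronicity of 0.90 at the transition state of the methylthio member.

One quantity remains, the charge on the two alkene carbons of the ring. At C9 the structures carry a charge of -0.19 e on C9 at the transition state of the chloro member and a charge of -0.19 e on C9 at the transition state of the bromo member. The remaining two members carry a charge of -0.20 e on C9 at the transition state of the fluoro member and a charge of -0.19 e on C9 at the transition state of the methylthio member. Across the ring bond at C7 there is a charge of -0.16 e on C7 at the transition state of the chloro member and a charge of -0.17 e on C7 at the transition state of the bromo member. The same atom in the other two members holds a charge of -0.16 e on C7 at the transition state of the fluoro member and a charge of -0.16 e on C7 at the transition state of the methylthio member.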